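Student: In `[H]/N=[CH:5]/[O:2][CH2:8][CH2:4][C:1]#[N:3]>>N=[CH:5][N:3]=[C:1]=[CH2:4].[O:2]=[CH2:8]`, which bonds change, and how far has each come at the saddle point?

Begin with what is drawn. The reactant `[H]/N=[CH:5]/[O:2][CH2:8][CH2:4][C:1]#[N:3]` is a chain. C5 is an imine carbon that carries one hydrogen and is bonded to O2. O2 is bonded to the methylene carbon C8, C8 to the methylene carbon C4, and C4 to the cyano carbon C1, which is triply bonded to N3. On the other side stand `[CH2:4]=[C:1]=[N:3][CH:5]=N` and `[CH2:8]=[O:2]`. Between the two pictures C5-N3 forms, C5-O2 breaks and C8-C4 breaks. O2-C8 rises to a double bond, C4-C1 rises to a double bond, and C1-N3 drops from a triple to a double bond. The atoms C5, O2, C8, C4, C1 and N3 make up a ring of six at the transition state.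

What would one expect from the structures alone? The forecaster reasoned that the cyano group is linear and would have to bend strongly to bring N3 near C5. It thought that the nitrile nitrogen is a weak nucleophile and that a carbon centre should be harder to hand over than a hydrogen. The forecaster judged that a cumulated product in place of a nitrile, and a lost carbon-carbon bond, should add to the cost, so a high barrier was expected. The forecaster argued that C5 could take up N3 through its pi system, so that this contact should tighten. It reasoned that the attack would drive the cleavage of C8-C4 with help from the oxygen lone pair, so that this bond should be strongly stretched. From its two lengths the forecaster concluded that C8-C4 would be slightly further along than C5-N3.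

Bond orders (Wiberg, IAO basis) and IAO charges are ours, at B3LYP-D3(BJ)/def2-SVP on the geometries of the data set of Grambow, Pattanaik and Green, as is any energy named at that level. The saddle point and the energies at ωB97X-D3/def2-TZVP are that set's own: electronic energies in the gas phase, each side as the set optimised it, the molecules of a side together as one complex. The set checked that the motion of the imaginary mode fits the bonds that change, and it reports no path followed down from the saddle point.

The optimised saddle point has 1.65 Å for C5-N3 and 2.00 Å for C5-O2 and 1.79 Å for C8-C4 at the transition state. For scale, the calculation finds C8-C4 at 1.53 Å in the reactant and C5-N3 at 1.41 Å in the products' complex. On the new bond to nitrogen: the blind forecast of 1.75 Å for C5-N3 at the transition state came out 0.10 Å too long, which counts as a hit. For the carbon-carbon bond, the forecast of 2.05 Å for C8-C4 came out 0.26 Å too long.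

How far has each bond come? Here the bond orders speak: C5-N3 has made 62% of its change in bond order, and C8-C4 has made 37% of its change in bond order. The forecast that C8-C4 would be further along than C5-N3 at the transition state does not hold: at the transition state, C5-N3 is further along than C8-C4; by the shares of their change, 62% for C5-N3 and 37% for C8-C4. The bond to oxygen shows a C5-O2 bond order of 0.32, and C5-O2 is further along than C8-C4 at the transition state. Does oxygen take up charge? It carries a charge of -0.33 e on O2 in the reactant and a charge of -0.53 e on O2 at the transition state. As for where the saddle point lies between the two sides, the transition state is central.

Now the energies. The climb comes out as a barrier of 86.5 kcal/mol above the reactant. The blind forecast of 80.0 kcal/mol for the barrier came out 6.5 kcal/mol too low. Comparing the two sides gives a 46.7 kcal/mol reaction energy. The way back has a reverse barrier of 39.8 kcal/mol above the products' complex.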